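Note to self, reacting atoms of the alkyne: in `FC(F)(F)OC[C:3]#[CH:6]`, C6 is the terminal carbon and carries one hydrogen, while C3 carries a methylene group whose oxygen bears the trifluoromethyl group. In `[N-:2]=[N+:8]=[O:4]`, the two ends are N2, with the formal negative charge, and O4, with N8 in the middle holding the formal positive charge. Whole step as drawn: `[N-:2]=[N+:8]=[O:4].FC(F)(F)OC[C:3]#[CH:6]>>FC(F)(F)OC[c:3]1[o:4][n:8][n:2][cH:6]1`. The step drawn here, read from left to right, is a 1,3-dipolar cycloaddition of nitrous oxide to an alkyne. Two molecules on the left, one on the right. The product, `FC(F)(F)OC[c:3]1[o:4][n:8][n:2][cH:6]1`, is built on a five-membered ring holding one oxygen, two nitrogens and two carbons. Two bonds are new: O4-C3, which puts the oxygen end on the carbon with the methylene group, and N2-C6, which puts the nitrogen end on the carbon with the hydrogen. No bonded pair of the left side comes apart. C3-C6, the triple bond of the alkyne, is a ring bond on the product side, and O4-N8 and N8-N2, each drawn double in nitrous oxide, are ring bonds there too. The formal charges on N2 and N8 are gone on the product side, which is drawn neutral. Reaction energies are differences between the separate, relaxed molecules of the two sides; both levels are run on one set of geometries, from B3LYP-D3(BJ)/def2-SVP; electronic energies in the gas phase are used throughout. This step's reaction energy is -43.0 kcal/mol at M06-2X/def2-TZVP and -46.1 kcal/mol at ωB97M-V/def2-TZVP; that is a shift of -3.1 kcal/mol. For this class (119 counted steps), the median shift is -3.3 kcal/mol, with eight of ten between -3.9 kcal/mol and -3.0 kcal/mol; this step, one of those counted, lies inside that span. For a further step in this class, its reaction energy at M06-2X/def2-TZVP less 3.3 kcal/mol stands for the one at ωB97M-V/def2-TZVP, allowing 0.6 kcal/mol, that span's farthest reach from its median; what the margin covers is the shift's spread among the counted steps, not the error of either level. Worked on this step, -43.0 kcal/mol less 3.3 kcal/mol makes -46.3 kcal/mol; at ωB97M-V/def2-TZVP the calculation gives -46.1 kcal/mol, 0.2 kcal/mol away, inside the margin; if the 3.3 kcal/mol is left out, the gap comes to 3.1 kcal/mol.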